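`O=c1o[cH:4][cH:8][cH:6][cH:3]1.C1CC1[CH:1]=[CH2:7]>>O=C1O[C@@H:4]2[CH:8]=[CH:6][C@H:3]1[C@@H:1](C1CC1)[CH2:7]2`

`O=c1o[cH:4][cH:8][cH:6][cH:3]1.CS[CH:1]=[CH2:7]>>CS[C@H:1]1[C@@H:3]2C(=O)O[C@@H:4]([CH:8]=[CH:6]2)[CH2:7]1`

Each of the two reactions drawn here, read from left to right, is a Diels-Alder reaction of a 2-pyrone with an alkene.

The cyclopropyl member and the methylthio member share one molecule, the pyrone: a six-membered lactone ring with a carbonyl carbon, a ring oxygen and four ring carbons that each carry a hydrogen. Read around the ring from the oxygen, these carbons run C4, C8, C6, C3, and C3 is bonded to the carbonyl carbon. The partner in each member is an alkene with one substituent, whose double bond joins C1, the carbon that bears this substituent, to the terminal methylene carbon C7. The same bonds change in both members. Two bonds form, C3-C1 and C4-C7, and none breaks. C1-C7 drops to a single bond, C3-C6 drops to a single bond, C8-C4 drops to a single bond, and C6-C8 rises to a double bond. The one group that differs sits directly on C1, an atom that acquires a new bond: a cyclopropyl group attached through a ring carbon in the cyclopropyl member, a methylthio group attached through sulfur in the methylthio member. Each product is a bridged bicyclic lactone. Its bridgeheads, C3 and C4, are linked by the lactone unit, by C6-C8 and by C1-C7, and the group remains on C1, next to the bridgehead C3.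

At 1.0 kcal/mol or less a gap counts as too close to call; both members' barriers are counted from the separated molecules; the barriers are given in electronic energy, in the gas phase; the energies at both levels rest on the geometries optimised at B3LYP-D3(BJ)/def2-SVP.

At B3LYP-D3(BJ)/def2-SVP one finds a barrier of 16.4 kcal/mol for the cyclopropyl member and of 12.8 kcal/mol for the methylthio member: the methylthio member has the lower barrier, by 3.6 kcal/mol.

The cyclopropyl member's barrier stands at 20.4 kcal/mol and the methylthio member's at 18.4 kcal/mol at ωB97M-V/def2-TZVP; the methylthio member's is the lower by 2.0 kcal/mol.

The change from B3LYP-D3(BJ)/def2-SVP to ωB97M-V/def2-TZVP moves the cyclopropyl member's barrier by +4.0 kcal/mol and the methylthio member's by +5.6 kcal/mol; the methylthio member's barrier less the cyclopropyl member's makes a gap of -3.6 kcal/mol before the change and of -2.0 kcal/mol after, a move of 1.6 kcal/mol.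

Across 178 counted pairs of 125 reactions in this class, the same change of level moves a barrier by 4.4 kcal/mol in the median and a pair's gap by 0.5 kcal/mol, sizes without sign; eight of ten gaps move by 1.1 kcal/mol or less; counted over the 128 pairs whose gap is called at B3LYP-D3(BJ)/def2-SVP: the same order at ωB97M-V/def2-TZVP in 114, the other order in 1, too close to call in 13; the count takes in this pair too.

When a further pair of the class is taken up, the gap at B3LYP-D3(BJ)/def2-SVP stands for the gap at ωB97M-V/def2-TZVP, give or take 1.1 kcal/mol in eight cases of ten; a barrier by itself moves by 4.4 kcal/mol in the median, at least twice as far as a gap (0.5 kcal/mol); how true either level is lies outside these numbers.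

This pair's own move of the gap, 1.6 kcal/mol, lies beyond the 1.1 kcal/mol that covers eight cases of ten; the order of the two holds, with the methylthio member the lower at B3LYP-D3(BJ)/def2-SVP as at ωB97M-V/def2-TZVP.

How often such an estimate holds was counted on some computed cases of the class; for further cases it may hold less often.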